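`CO[C:2]1=[C:1](OC)[C@H:6](OC(F)(F)F)[C:9]1=O`

You need four bonds for this case, C9-C6, C9-C2, C1-C6 and C2-C1, and you can find each of them in the reaction as drawn: `CO[C:2]1=[C:1](OC)[C@H:6](OC(F)(F)F)[C:9]1=O>>CO[C:2](/[C:1](OC)=[CH:6]/OC(F)(F)F)=[C:9]=O`. As drawn, from left to right, this step is an electrocyclic ring opening of a cyclobutenone to a vinylketene.

What is the starting molecule? It holds a ring of four carbon atoms, with one double bond in that ring and a carbonyl group on one ring carbon. Now go round the ring with the labels. C9 is the carbonyl carbon, and it is joined to C2 and to C6. C2 and C1 are the two ends of the ring double bond, and each of them carries a methoxy group. C6 stands between C1 and C9. It is the one saturated carbon of the ring, a stereocentre, and it carries a hydrogen and a trifluoromethoxy group.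

What has to happen to these bonds? C9-C6 breaks, and that is the one bond lost in this step. No new connection between atoms forms: the other three bonds stay in place as links and change their order. C2-C1 drops to a single bond. C9-C2 rises to a double bond. C1-C6 rises to a double bond.

And what do you have at the end of the step? The ring is gone, and you are looking at an open chain. C9 now bears its oxygen and C2 as its two neighbours, which makes the ketene unit, and C2 keeps its methoxy group. C1 keeps its methoxy group as well, and the new double bond joins it to C6, which bears the hydrogen and the trifluoromethoxy group.

Barriers from the minimum at the reactant end of the path, in electronic energy, in the gas phase, on geometries optimised at B3LYP-D3(BJ)/def2-SVP. -0.8 kcal/mol: by so much this step's barrier moves from B3LYP/def2-SVP, 27.9 kcal/mol, to B3LYP-D3(BJ)/def2-SVP, 27.1 kcal/mol. The class's own record, 95 steps computed alike: a median move of -0.6 kcal/mol, eight of ten from -1.0 kcal/mol to -0.3 kcal/mol: this step lies inside that span. For a next step of this class computed alike: add the class's median to the barrier at B3LYP/def2-SVP and allow for 0.4 kcal/mol: in eight of ten or more of these steps the sum lay that near the barrier at B3LYP-D3(BJ)/def2-SVP. On this step itself 27.9 kcal/mol with the median added gives 27.3 kcal/mol, 0.2 kcal/mol from the 27.1 kcal/mol at B3LYP-D3(BJ)/def2-SVP: within that allowance; taken as it is, the barrier at B3LYP/def2-SVP misses that at B3LYP-D3(BJ)/def2-SVP by 0.8 kcal/mol; this step is one of the 95 steps counted.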